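At the reactant end of the path, before any bond has started to change, two separate molecules stand as drawn in this step: `C/[N:8]=[N+:3](\C)[N-:7]c1ccccc1.FC(F)(F)[C:2]#[CH:6]>>C[N:8]1[N:3](C)[N:7](c2ccccc2)[C:2](C(F)(F)F)=[CH:6]1`. As drawn, from left to right, this step is a 1,3-dipolar cycloaddition of an azimine to an alkyne.

The azimine `C/[N:8]=[N+:3](\C)[N-:7]c1ccccc1` is an open chain of three nitrogen atoms. N8, at one end of the chain, carries a methyl group and is joined by a double bond to N3. This central nitrogen holds the formal positive charge and carries a second methyl group. N3 is joined by a single bond to N7, at the other end of the chain, which holds the formal negative charge and carries a phenyl group. Each of the three nitrogen atoms thus bears one carbon group.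

The alkyne `[CH:6]#[C:2]C(F)(F)F` has two carbon atoms joined by a triple bond. C6 is the terminal carbon and carries a hydrogen atom. C2 carries the trifluoromethyl group.

The product `C[N:8]1[CH:6]=[C:2](C(F)(F)F)[N:7](c2ccccc2)[N:3]1C` is a five-membered ring of three nitrogen atoms and two carbon atoms, with no formal charge on any atom. Reading the labels across the arrow, two bonds form. N8-C6 joins the methyl-bearing end of the chain to the hydrogen-bearing carbon of the alkyne. N7-C2 joins the phenyl-bearing end of the chain to the carbon that holds the trifluoromethyl group. In the same step the double bond N8-N3 drops to a single bond, and the triple bond C6-C2 drops to a double bond. N3-N7 is drawn as a single bond on both sides of the arrow.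

Going round the drawn ring, the phenyl group on N7 stands next to the trifluoromethyl group on C2, and the methyl group on N8 stands next to the hydrogen atom on C6. The methyl group on N3 lies between the other two nitrogen substituents, and the double bond of the ring joins the two carbon atoms.

At the saddle point, the reacting atoms N8, N3, N7, C2 and C6 form a ring of five atoms.

At B3LYP-D3(BJ)/def2-SVP in the gas phase: electronic energies, counted from the complex of the two partners; a bond's progress is the share made of its change in Wiberg bond order between the path's two ends. The barrier comes to 14.0 kcal/mol, the reaction energy to -60.3 kcal/mol. The saddle point has N8-C6 at 2.00 Å (bond order 0.40) and N7-C2 at 2.33 Å (bond order 0.24). At the saddle point the two forming bonds have come 29% of their way on the mean; its class, 158 steps computed alike, has a median of 30%, with eight of ten from 28% to 32%: this step lies at the lower edge of that span, within a point of its end. Halved at the median of their reaction energies, -51.5 kcal/mol, these steps show a median of 29% at the saddle points of the more downhill half and of 30% in the other half: within a point of each other: in this class the two halves do not part; this step is of the more downhill half. Three classes, computed alike and ordered by their median reaction energies, each with that median and, behind it, the median of how far the bonds have come at its saddle points: this step's own class, 158 steps: -51.5 kcal/mol, 30%; 43 steps of the kind a 4 pi electrocyclic ring closure of a pentadienyl cation: -19.5 kcal/mol, 29%; 90 steps of the kind a retro-Diels-Alder loss of an alkyne from a 7-oxanorbornadiene to a furan: +11.2 kcal/mol, 60%. Eight of ten or more of the steps of this step's class keep within 2 points of its median; allow for as much on a next step of the class.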